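The forecaster thought of reactivity at the first look: an acetate in the gas phase should be a very strong base, and an acyl pyridinium ion should be a highly activated electrophile. The structures in question are `CC(C)S(=O)(=O)NC[C@H]1OC[C@@](O)(CNC(=O)c2ccccc2)[C@@H]1[OH:2].CC(C)[C:3](=O)[n+:7]1ccc(N2CCCC2)cc1.CC(=O)[O-:4]>>CC(C)S(=O)(=O)NC[C@H]1OC[C@@](O)(CNC(=O)c2ccccc2)[C@@H]1[O:2][C:3](=O)C(C)C.CC(=O)[OH:4].c1c[n:7]ccc1N1CCCC1`. The forecaster had the drawings, the bonds that change, the method and what was asked, and no number. The change drawn is an acyl transfer from an acyl pyridinium ion to an alcohol, with a carboxylate taking the proton.

The substrate carries a five-membered ring with one oxygen in it. The hydroxyl at O2 is one of two hydroxyl groups on that ring. In the isobutyryl pyrrolidinopyridinium, C3 is the carbonyl carbon, bonded to the positively charged N7. C3-N7 breaks and O2-C3 forms; O2-H2 breaks and H2-O4 forms. What has to be known? Two things: how high the step stands, and where H2 sits at the saddle point.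

The forecaster reasoned that the pyrrolidino group would temper the electrophile somewhat. It expected the isopropyl group next to C3 and the quaternary carbinol centre beside O2 to cost some reorganisation. It assumed that charge attraction would hold the ion pair strongly and that the transition state would have to begin neutralising that charge. The forecaster expected a strong drive from the formation of a neutral ester, acid and pyridine. It thought that nearby hydroxyl, amide or sulfonamide hydrogens could help to hold the acetate and the developing oxyanion. The forecaster concluded with one estimate for the barrier.

For the geometry, the forecaster argued that the alcohol would become a good nucleophile only once substantially deprotonated. It expected the proton to lie largely on the acetate at the saddle point, with O2-H2 clearly stretched and H2-O4 nearly formed. It pictured the alkoxide-like O2 then closing onto C3. It judged this a late proton transfer that would be not quite complete.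

How high is the step, then? Counting starts at the reactant-side minimum, with gas-phase electronic energy; in that minimum the molecules lie together as one complex. The neural network potential OrbMol v2 provided both energies and geometries. The potential approximates ωB97M-V/def2-TZVPD. A small network trained on like steps at the potential's target DFT level corrected each electronic energy. The calculation arrives at a 13.9 kcal/mol barrier, and the blind forecast of 10.0 kcal/mol for the barrier ended up 3.9 kcal/mol too low. The barrier is counted from one conformer and arrangement of the partners, and a lower one is not ruled out.

How far apart do the two sides lie? This step carries an energy change of -18.4 kcal/mol, from the first minimum to the last, the products lying together as one complex.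

Which bonds have changed at the transition state, and by how much? GFN2-xTB provided the Wiberg bond orders. Around C3 the optimised structure shows an O2-C3 bond order of 0.31 in the transition structure and a C3-N7 bond order of 0.81. Bond orders need lengths beside them. The bond to O2 shows an O2-C3 distance of 1.96 Å at the saddle point and O2-C3 at 1.37 Å at the product end of the path. The bond to N7 has a C3-N7 length of 1.46 Å in the path's first minimum and C3-N7 at 1.54 Å at the transition state.

What of the proton itself? Its two bonds carry an O2-H2 bond order of 0.41 and an H2-O4 bond order of 0.42. The lengths are what must be checked here. On the alcohol's side the computed structures give O2-H2 at 1.00 Å at the reactant end and O2-H2 at 1.19 Å at the saddle. The forecast of 1.36 Å for O2-H2 lay 0.17 Å too long. The bond to O4 shows H2-O4 measuring 0.98 Å in the path's last minimum and H2-O4 at 1.22 Å at the saddle point. The forecast of 1.10 Å for H2-O4 lay 0.12 Å too short. The electronic energies contain no zero-point energy, and a hydrogen moves in this step. Not drawn is a hydrogen bond at all three points, from a hydroxyl hydrogen that stays on its atom to an oxygen (two bonds from O4). The path ends with the pyridine off the carbon, and a shallow adduct in between cannot be ruled out at the reference level.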